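`C[C:2](N)([CH:9]=[CH2:4])[NH2:5]`

The bonds to make and break run between C2, C4, N5 and C9 in `C[C:2](N)([CH:9]=[CH2:4])[NH2:5]>>C[C:2]1(N)[CH2:4][CH:9]1[NH2:5]`. A class here gathers steps in which the same bonds change; in this step a carbon-carbon bond forms, a carbon-nitrogen bond forms, a carbon-nitrogen bond breaks and a carbon-carbon double bond becomes a single bond; its fellow members are steps that start from one molecule, from two public data sets, recomputed here. For the class it counts which bonds change and which of them share an atom, nothing else in the molecule; no member has more than 10 non-hydrogen atoms.

The starting molecule has six non-hydrogen atoms. C2 carries four groups: a methyl group, an unlabelled amino group, the amino group of N5, and the vinyl group made of C9 and C4. In that vinyl group C9 bears one hydrogen, C4 is the methylene end with two hydrogens, and the C9-C4 bond is drawn double. N5 bears two hydrogens and is bonded to C2. In this step C2-N5 breaks and N5-C9 forms, which moves N5 onto the vinyl carbon attached to C2. C2-C4 forms as well, joining the methylene end to the carbon that gives up N5, and C9-C4 drops to a single bond. At the saddle point the reacting atoms C2, C4, C9 and N5 form a ring of four atoms. The product is a cyclopropane: its new three-membered ring holds C2, C4 and C9, with the methyl group and the unlabelled amino group on C2, N5 and one hydrogen on C9, and C4 as the ring methylene. The two amino groups, drawn on one carbon in the reactant, now stand on neighbouring ring carbons.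

Geometries from B3LYP-D3(BJ)/def2-SVP; on them electronic energies in the gas phase, barriers from the minimum at the reactant end of the path. At M06-2X/def2-TZVP this step's barrier is 76.1 kcal/mol, at ωB97M-V/def2-TZVP 75.4 kcal/mol: a move by -0.7 kcal/mol. That move has a median of -1.1 kcal/mol in its class (182 steps computed alike) and runs from -2.2 kcal/mol to -0.2 kcal/mol in eight of ten: this step lies inside that span. A next step of this class computed alike: its barrier at M06-2X/def2-TZVP plus the class's median, give or take 1.1 kcal/mol, is what to expect at ωB97M-V/def2-TZVP: it held in eight of ten or more of these steps. Taken as it is, this step's barrier at M06-2X/def2-TZVP misses the one at ωB97M-V/def2-TZVP by 0.7 kcal/mol; adding the median gives 75.0 kcal/mol and leaves 0.4 kcal/mol: within the allowance. This step is one of the 182 steps counted.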